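Let us begin with what is on the board, before anyone asks for a number. On the left we have drawn `Br[C:4]#[N+:9][O-:5]`: a bromine sits on C4, C4 is joined to N9, and N9 carries O5. N9 bears the formal positive charge and O5 the formal negative one, and the chain of three atoms has a carbon at one end and an oxygen at the other. Beside it stands the alkene `CO/[CH:2]=[CH:7]\C`. C2 and C7 share the double bond, C2 bears the methoxy group, and C7 bears the methyl group.

Each end of the chain has to find one of the two alkene carbons, and there are two ways to pair them. On the methoxy-bearing carbon at carbon path, C4-C2 forms and O5-C7 forms, and we arrive at `CO[C@@H:2]1[C:4](Br)=[N:9][O:5][C@@H:7]1C`. On the methoxy-bearing carbon at oxygen path, C4-C7 forms and O5-C2 forms, and we arrive at `CO[C@@H:2]1[O:5][N:9]=[C:4](Br)[C@@H:7]1C`. Both products hold a ring of five atoms, and in both C2-C7 drops to a single bond and C4-N9 drops from a triple to a double bond. Besides C7, the ring neighbour of C2 is C4 along one path and O5 along the other.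

What would one say from these drawings alone? The forecaster reasoned that the oxygen lone pair of the methoxy group would push electron density onto C7. It reasoned that C2 would be left relatively electron-poor. The forecaster thought that the bromine would sharpen the electrophilic character of C4 and that O5 would be the nucleophilic end. The forecaster expected that the main interaction would join C4 to C7. O5 would then close on C2, and the methoxy oxygen should stabilise the positive character developing there. The forecaster argued that the other pairing would be charge-mismatched. The forecaster expected that the methoxy-bearing carbon at oxygen path would have the lower barrier, and it also guessed the size of the gap.

What follows is electronic energy at ωB97M-V/def2-TZVP on geometries from B3LYP-D3(BJ)/def2-SVP in the gas phase wherever nothing else is named, with each barrier counted from the separated molecules. On the ordering of the two barriers, the blind forecast that the methoxy-bearing carbon at oxygen path would have the lower barrier holds: the barrier in electronic energy above the separated molecules at ωB97M-V/def2-TZVP//B3LYP-D3(BJ)/def2-SVP in the gas phase on the methoxy-bearing carbon at oxygen path, 8.0 kcal/mol, is lower than that on the methoxy-bearing carbon at carbon path, 13.5 kcal/mol. The blind forecast of 4.0 kcal/mol for the gap by which the methoxy-bearing carbon at oxygen path would lie below the other, both barriers taken in electronic energy above the separated molecules at ωB97M-V/def2-TZVP//B3LYP-D3(BJ)/def2-SVP in the gas phase, came out 1.5 kcal/mol too small, which counts as a hit.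

Now we look at the structures behind those barriers, one path at a time, and ask how far apart the reacting atoms still are. At each transition state the reacting atoms form a ring of five atoms. Bond orders are Wiberg bond orders in the IAO basis, at B3LYP-D3(BJ)/def2-SVP. We start with the pairing of C4 with C2 and of O5 with C7. Its saddle point has C4-C2 at 2.36 Å and O5-C7 at 2.32 Å at the transition state of the methoxy-bearing carbon at carbon path, and on average the two forming bonds stand at 24% of their change in bond order.

Next we move to the other pairing, where the new bonds are C4-C7 and O5-C2. Here the optimised structure has C4-C7 at 2.30 Å and O5-C2 at 2.63 Å at the transition state of the methoxy-bearing carbon at oxygen path, and on average the two forming bonds stand at 19% of their change in bond order.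

Let us put the two saddle points side by side on the board. In the calculation, the barrier in electronic energy above the separated molecules at ωB97M-V/def2-TZVP//B3LYP-D3(BJ)/def2-SVP in the gas phase of the methoxy-bearing carbon at oxygen path lies 5.5 kcal/mol below that of the methoxy-bearing carbon at carbon path. The methoxy-bearing carbon at oxygen path is favoured over the methoxy-bearing carbon at carbon path, of the paths computed.

How do the two transition states compare in the balance between their two forming bonds? The synchronicity at the transition state of the methoxy-bearing carbon at oxygen path, 0.73, is smaller than that at the transition state of the methoxy-bearing carbon at carbon path, 0.96. And where do they stand along their paths? The transition state is early in both paths.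

We still have the two rings at the far end of the board to consider. For these products, the reaction energy in electronic energy between the separate, relaxed molecules of the two sides at ωB97M-V/def2-TZVP//B3LYP-D3(BJ)/def2-SVP in the gas phase on the methoxy-bearing carbon at carbon path, -55.7 kcal/mol, is higher than that on the methoxy-bearing carbon at oxygen path, -63.7 kcal/mol. For a second reading of the two barriers, the barrier in electronic energy above the separated molecules at B3LYP-D3(BJ)/def2-SVP in the gas phase on the methoxy-bearing carbon at carbon path, 7.5 kcal/mol, is higher than that on the methoxy-bearing carbon at oxygen path, 2.0 kcal/mol.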